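At the reactant end of the path, before any bond has started to change, two neutral molecules are present: `C1CO[B:2]([CH2:8][CH:5]=[CH2:9])O1` and `C=C[CH:7]=[O:6]`. The first is a cyclic allyl boronic ester. Its boron atom, B2, has three bonds: two to the oxygen atoms of a ring of five atoms, completed by two methylene carbons, and one to C8 of the allyl group. The second molecule is propenal, with the aldehyde carbon C7 doubly bonded to O6. The reaction as drawn is `C1CO[B:2]([CH2:8][CH:5]=[CH2:9])O1.C=C[CH:7]=[O:6]>>C=C[C@@H:7]([CH2:9][CH:5]=[CH2:8])[O:6][B:2]1OCCO1`. As drawn, from left to right, this step is an allylboration of an aldehyde.

Reading the two sides of the arrow atom by atom gives the account of the step. The allyl group runs from C8, a methylene carbon bonded to boron, through C5, which bears one hydrogen, to C9, the methylene end of the double bond. Neither C8 nor C9 bears any substituent other than hydrogen. On the aldehyde, C7 bears one hydrogen and a vinyl group, so the carbon-oxygen double bond stands next to a carbon-carbon double bond. That vinyl group appears unchanged in the product.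

Two bonds form and one breaks. C9-C7 is a new bond, joining the two carbon skeletons. B2-O6 is a new bond as well, joining boron to the former carbonyl oxygen. C8-B2 breaks, which detaches the allyl group from boron. Three further bonds change their order in the drawn structures: O6-C7 drops to a single bond, C9-C5 drops to a single bond and C5-C8 rises to a double bond. The double bond of the allyl group has thus moved, and C8 is the methylene end of the alkene in the product. C7 now bears four different groups: hydrogen, vinyl, O6 and the new allyl group attached through C9. It is drawn as a stereocentre. Boron keeps its ring of five atoms and is now bonded to three oxygen atoms. At the saddle point, B2, O6, C7, C9, C5 and C8 form a ring of six atoms with the shape of a boat.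

A bond's progress is the share made of its change in Wiberg bond order from end to end of the path; the energies, electronic, in the gas phase, at B3LYP-D3(BJ)/def2-SVP, count from the complex of the two partners. The step has a barrier of 17.3 kcal/mol and a reaction energy of -28.6 kcal/mol. The saddle point in numbers: C9-C7 2.25 Å (bond order 0.33), B2-O6 1.50 Å (bond order 0.78) and C8-B2 1.82 Å (bond order 0.59). There the three forming and breaking bonds have come 47% of their way on the mean; in its class, 67 steps computed alike, the median is 38% and eight of ten lie between 29% and 45%: this step lies over the upper end of that span. Of these steps the half with a reaction energy of -36.4 kcal/mol or under has its saddle points at a median of 34%, the other half at 43%: in this class the bonds have come less far at the saddle points of the more downhill steps; this step is of the less downhill half. Three classes, computed alike and ordered by their median reaction energies, each with that median and, behind it, the median of how far the bonds have come at its saddle points: this step's class, 67 steps: -36.4 kcal/mol, 38%; a transfer of two hydrogens from formic acid to a carbonyl group, drawn as one step, 66 steps: -17.7 kcal/mol, 42%; a [2+2] cycloreversion of a beta-lactam to an alkene and an isocyanate, 34 steps: +13.8 kcal/mol, 66%. On a next step of this step's class allow for 9 points to either side of the class's median: eight of ten or more of its steps lie within that; less far the more downhill that next step is.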